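The step reads `[Pd+:6]<-1<-2([c:4]3cc(-c4nc(Nc5cc(ccc5)SC)sc4)ccc3OC)(<-[P:1](C)(C)CC[P:3]1(C)C)<-[CH2:5]=[CH:2]2C(OC)=O>>[Pd+:6]<-1<-2<-3(<-[P:3](C)(C)CC[P:1]3(C)C)[C@H:2](C(=O)OC)[CH2:5][c:4]32[cH]1c(-c1csc(Nc2cccc(c2)SC)n1)ccc3OC`. From the methylthio group at the far end, a benzene ring leads through an amino nitrogen to a thiazole ring, and the thiazole carbon at the other side of that ring bonds to a second benzene ring. This ring carries a methoxy group, and the carbon bearing that group is bonded to C4, the ring carbon that sits on Pd6. The same metal also holds C5 and C2, the alkene carbons of a methyl acrylate unit, with the methyl ester on C2 and C5 a terminal methylene. The coordinates and energies were produced by a neural network potential, OrbMol v2. At the start Pd6 carries bis(dimethylphosphino)ethane. The change drawn is an insertion of an alkene into a bond between cationic palladium and an aryl carbon. As drawn, C4-C5 forms, Pd6-C5 breaks, C2-C5 drops from a double to a single bond, Pd6-C2 goes from a dative to a single bond and Pd6-C4 loosens.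

The drawing leaves several matters open. Which atoms lie across the metal from the carbons that matter? On Pd6, C4 lies opposite P3 at the start and C2 opposite P1 at the end, and no rearranged form was examined. Must the alkene turn before it can insert? The alkene starts near the plane of the other ligands, so no turn from an upright form is in the barrier. What becomes of the migrating ring once it has left its place on the metal? At the end the ring that moved is held side-on by Pd6, through C4 and a neighbouring carbon, drawn as two arrows.

How far has the new bond come at the saddle, and what has happened to the bonds around it? At the transition state C4-C5 stands at 2.06 Å; it is 2.75 Å in the reactant form and 1.52 Å in the product form. Pd6-C4 runs from 2.06 Å in the reactant form to 2.12 Å at the saddle point. At the saddle point Pd6-C5 measures 2.35 Å; it is 2.34 Å in the reactant form and 2.77 Å in the product form. C2-C5 moves from 1.36 Å through 1.42 Å at the saddle to 1.53 Å. Pd6-C2 is 2.15 Å in the transition state and 2.09 Å in the product form.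

Does the chelate ring of Pd6, P1, P3 and the ethane bridge take part? Pd6-P3 moves from 2.35 Å through 2.30 Å at the saddle point to 2.23 Å. Pd6-P1 goes from 2.25 Å in the reactant form to 2.29 Å at the transition state and to 2.36 Å in the product form. The angle P3-Pd6-P1 is 86° in the reactant form, 85° at the transition state and 86° in the product form.

What does the passage cost? OrbMol v2 imitates ωB97M-V/def2-TZVPD; a small network trained at this level on like steps corrected the electronic energies. The whole is a singly charged cation, taken without a counterion. The measure is gas-phase electronic energy, from the starting form, unless said otherwise. The path crosses a saddle point 6.7 kcal/mol above the start in electronic energy and carries a barrier that comes to 6.6 kcal/mol in free energy (298 K, one atmosphere, low modes after Grimme). A single starting conformer lies behind the barrier. The end lies 20.8 kcal/mol below the start in electronic energy. In free energy at 298 K, the end minus the start is -19.8 kcal/mol. The product form then faces a return barrier of 27.5 kcal/mol in electronic energy. The correction enters the electronic energy only, and the thermal terms are the potential's own.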